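`COC(=O)[CH:1]=[N+:9]=[N-:2].FC(F)(F)[C:6]#[CH:5]`

Let us draw the ring of atoms in which the bonds change: C1, N9, N2, C5 and C6, five reacting atoms closing on one another at the saddle point, with the ester carbonyl group s-cis to the C1-N9 double bond. The whole step is `COC(=O)[CH:1]=[N+:9]=[N-:2].FC(F)(F)[C:6]#[CH:5]>>COC(=O)[C@@H:1]1[N:9]=[N:2][CH:5]=[C:6]1C(F)(F)F`. On one side we have `COC(=O)[CH:1]=[N+:9]=[N-:2]`, where C1 carries the ester group and a hydrogen, and N9 bears the formal positive charge with N2 as the negative terminus. On the other side we have `FC(F)(F)[C:6]#[CH:5]`, where C6 carries the trifluoromethyl group and C5 a hydrogen.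

Reading the drawing, two bonds form. C1-C6 forms, which places the ester-bearing carbon next to the carbon with the trifluoromethyl group. N2-C5 forms at the other end. Inside the ring, C1-N9 drops to a single bond, and what was a triple bond between C6 and C5 is drawn as a double bond in `COC(=O)[C@@H:1]1[N:9]=[N:2][CH:5]=[C:6]1C(F)(F)F`. C1 becomes a stereocentre with four different neighbours.

Now we need energies, and before that a convention: the level is B3LYP-D3(BJ)/def2-SVP in the gas phase and the energies are given in electronic energy, unless something else is named; a barrier is counted from the separated molecules. All structures of this step were optimised there, and every other level is a single point on those structures.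

How high is the barrier at the geometry's own level? What do the other levels make of this same saddle point? How much energy does the ring closure set free?

For the barriers, going through the levels by name, with the saddle point and the minima on both sides kept as optimised at B3LYP-D3(BJ)/def2-SVP, the barrier in electronic energy above the separated molecules in the gas phase comes to 10.1 kcal/mol at B3LYP-D3(BJ)/def2-SVP, 17.1 kcal/mol at B3LYP/def2-SVP, 8.9 kcal/mol at B3LYP-D3(BJ)/6-31G(d), 9.6 kcal/mol at PBE0-D3(BJ)/def2-SVP, 15.1 kcal/mol at ωB97M-V/def2-TZVP and 15.8 kcal/mol at ωB97X-D/6-311+G(d,p).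

The reaction energies come next, in a paragraph of their own. We find a reaction energy of -49.9 kcal/mol in electronic energy between the separate, relaxed molecules of the two sides at B3LYP-D3(BJ)/def2-SVP in the gas phase. Beside it stand a reaction energy of -43.6 kcal/mol in electronic energy between the separate, relaxed molecules of the two sides at B3LYP/def2-SVP//B3LYP-D3(BJ)/def2-SVP in the gas phase and a reaction energy of -53.3 kcal/mol in electronic energy between the separate, relaxed molecules of the two sides at B3LYP-D3(BJ)/6-31G(d)//B3LYP-D3(BJ)/def2-SVP in the gas phase. Next comes a reaction energy of -58.2 kcal/mol in electronic energy between the separate, relaxed molecules of the two sides at PBE0-D3(BJ)/def2-SVP//B3LYP-D3(BJ)/def2-SVP in the gas phase. The remaining two levels give a reaction energy of -51.0 kcal/mol in electronic energy between the separate, relaxed molecules of the two sides at ωB97M-V/def2-TZVP//B3LYP-D3(BJ)/def2-SVP in the gas phase and a reaction energy of -51.4 kcal/mol in electronic energy between the separate, relaxed molecules of the two sides at ωB97X-D/6-311+G(d,p)//B3LYP-D3(BJ)/def2-SVP in the gas phase.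

Now we write the shifts on the board against the geometry's own level, in the same order. Going from B3LYP-D3(BJ)/def2-SVP to B3LYP/def2-SVP//B3LYP-D3(BJ)/def2-SVP, in electronic energy in the gas phase, raises the barrier, counted from the separated molecules, by 7.0 kcal/mol. Going from B3LYP-D3(BJ)/def2-SVP to B3LYP-D3(BJ)/6-31G(d)//B3LYP-D3(BJ)/def2-SVP, in electronic energy in the gas phase, lowers the barrier, counted from the separated molecules, by 1.2 kcal/mol. Going from B3LYP-D3(BJ)/def2-SVP to PBE0-D3(BJ)/def2-SVP//B3LYP-D3(BJ)/def2-SVP, in electronic energy in the gas phase, moves the barrier, counted from the separated molecules, by 0.5 kcal/mol, which counts as about the same. Going from B3LYP-D3(BJ)/def2-SVP to ωB97M-V/def2-TZVP//B3LYP-D3(BJ)/def2-SVP, in electronic energy in the gas phase, raises the barrier, counted from the separated molecules, by 5.0 kcal/mol. Going from B3LYP-D3(BJ)/def2-SVP to ωB97X-D/6-311+G(d,p)//B3LYP-D3(BJ)/def2-SVP, in electronic energy in the gas phase, raises the barrier, counted from the separated molecules, by 5.7 kcal/mol.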